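The forecaster saw only the structures, the bonds that change, the level and the medium. It saw no number of the calculation. I start from the same drawing: `C1CC1[C:4]1=[CH:3][CH:1]=[CH:9][C@H:6]1[SiH3:2]>>C1CC1[C:4]1=[CH:6][C@H:9]([SiH3:2])[CH:1]=[CH:3]1`.

The step drawn here, read from left to right, is a [1,5]-sigmatropic shift of a silyl group around a cyclopentadiene ring.

I read the drawing before anything else. The reactant has a five-membered carbon ring with a cyclopropyl group on it. The cyclopropyl group sits on C4. The silyl group sits on C6, and C9 is the ring neighbour of C6 on the far side from C4. Si2-C6 breaks. Si2-C9 forms. C6-C4 rises to a double bond, and so does C1-C3. C9-C1 drops to a single bond, and so does C3-C4. That settles what must change. How hard it is and what the midpoint looks like cannot be read off the drawing.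

Now the forecaster's reasoning. The forecaster reasoned that silicon was a large migrating group with long bonds and low-lying empty orbitals. It expected that group to bridge C6 and C9 comfortably at the transition state. The forecaster reasoned that the barrier would therefore be an easy one. The forecaster judged that the cyclopropyl group on C4 would have only a minor effect on the barrier. The two sides should lie close in energy. The forecaster concluded that a symmetric bridging migration would pass through a central transition state. It expected both silicon-carbon bonds to be stretched there, with the forming bond slightly longer than the breaking one.

I turn to the energies. The level is ωB97M-V/def2-TZVP//B3LYP-D3(BJ)/def2-SVP in the gas phase and the energies are given in electronic energy, unless something else is named; a barrier is counted from the reactant at its lowest located minimum. From reactant to product I write down a reaction energy of 0.4 kcal/mol in electronic energy between the separate, relaxed molecules of the two sides at ωB97M-V/def2-TZVP//B3LYP-D3(BJ)/def2-SVP in the gas phase. The climb itself comes out as a 13.3 kcal/mol barrier in electronic energy above the reactant at its lowest located minimum at ωB97M-V/def2-TZVP//B3LYP-D3(BJ)/def2-SVP in the gas phase. The blind forecast of 15.0 kcal/mol for the barrier in electronic energy above the reactant at its lowest located minimum at ωB97M-V/def2-TZVP//B3LYP-D3(BJ)/def2-SVP in the gas phase was 1.7 kcal/mol too high, which counts as a hit.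

Next, the geometry of the saddle point. I take the departing bond and start in the reactant, with Si2-C6 measuring 1.92 Å at the reactant end of the path. The calculation then has Si2-C6 measuring 2.15 Å at the transition state. The forecast of 2.24 Å for Si2-C6 was 0.09 Å too long, which counts as a hit.

Now the new bond. I fix its end point at Si2-C9 measuring 1.92 Å at the product end of the path. The optimised saddle point has Si2-C9 measuring 2.13 Å at the transition state. The forecast of 2.30 Å for Si2-C9 was 0.17 Å too long.

I set the two side by side. Si2-C9 at the transition state, 2.13 Å, and Si2-C6, 2.15 Å, are about the same.

Lengths alone leave the ring unread, and I want the bonding too. By bond order is meant the Wiberg bond order in the IAO basis, by charge the IAO charge, at B3LYP-D3(BJ)/def2-SVP. At the saddle point the silicon holds on to its two carbons with a bond order of 0.45 for Si2-C9 at the transition state and a bond order of 0.43 for Si2-C6.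

I go round the ring. The pair that ends as double bonds shows a bond order of 1.31 for C6-C4 and a bond order of 1.45 for C1-C3. The other pair shows a bond order of 1.34 for C9-C1 and a bond order of 1.40 for C3-C4.

I check the charges atom by atom, reactant beside saddle point. The old anchor goes from -0.35 e on C6 at the reactant end of the path to -0.26 e on C6 at the transition state. The new anchor goes from -0.17 e on C9 at the reactant end of the path to -0.25 e on C9 at the transition state. The migrating atom goes from 0.65 e on Si2 at the reactant end of the path to 0.68 e on Si2 at the transition state.

How far have the two silicon bonds come? Si2-C9 has covered 51% of the way to its product bond order, and Si2-C6 has covered 49% of the way to its product bond order. The two forming and breaking bonds have made 50% of their change in bond order on average. The calculation adds a synchronicity of 0.98 at the transition state. The path runs in one stage.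

On the place of the saddle point along that path: the blind forecast that the transition state would be central holds: the saddle point is central.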